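Take the reaction as drawn and look at what sits on the reacting atoms: `COC(=O)c1ccc([C@@:7]2(C)[CH2:1][C:9](=O)[O:5]2)cc1>>COC(=O)c1ccc([C:7](C)=[O:5])cc1.O=[C:9]=[CH2:1]`. As drawn, from left to right, this step is a [2+2] cycloreversion of a beta-lactone to a ketene and a carbonyl compound.

What does C7 carry? Outside the ring it bears a methyl group and a benzene ring, and inside the ring it is bonded to C1 and to O5. These are four different neighbours, and the drawing gives C7 a defined configuration. The benzene ring has two substituents, para to each other: C7 and a methyl ester group. None of the bonds of that ester group changes.

What is the ring in the reactant? It has four members: C7, C1, C9 and O5. C1 is a methylene group, with two hydrogens, and it is bonded to C7 and C9. C9 is the carbonyl carbon of the lactone: it bears an oxygen outside the ring by a double bond, and it is bonded to C1 and O5. O5 is the one oxygen in the ring, with single bonds to C9 and C7.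

Which bonds change? Two ring bonds break, C1-C7 and O5-C9, and these two share no atom. The other two ring bonds remain, and each rises to a double bond: C1-C9 and C7-O5. One molecule is drawn on the left and two on the right.

What is new on the right? In the ketone `COC(=O)c1ccc([C:7](C)=[O:5])cc1`, C7 bears a double bond to O5 beside its methyl group and its benzene ring, and it has three neighbours in place of four. In `[CH2:1]=[C:9]=O`, C1 and C9 are joined by a double bond, C1 bears its two hydrogens, and C9 bears its outer oxygen.

In this class one molecule passes through the saddle point; level, geometries and harmonic frequencies: B3LYP-D3(BJ)/def2-SVP; an ideal gas, 298.15 K, 1 atm; barriers count from the reactant at its lowest located minimum. The Gibbs free energy of activation is the electronic barrier plus the changes in zero-point energy and thermal enthalpy, plus the entropy term, which is minus the temperature times the change in entropy. 47.6 kcal/mol in electronic energy, 44.4 kcal/mol in free energy: a correction of -3.2 kcal/mol. By itself the entropy term is -0.7 kcal/mol: on one molecule's way to the saddle point, translation and nearly all rotation stay as they were. In the 166 reactions counted for this class the median correction is -3.4 kcal/mol, four in five from -4.2 kcal/mol to -2.7 kcal/mol; here it lies inside that range. What to try on a further reaction of the class: take off 3.4 kcal/mol, allow a margin of 0.8 kcal/mol; at least four cases in five stayed inside that. For this reaction the median correction gives 44.2 kcal/mol, the computed barrier 44.4 kcal/mol: a gap of 0.2 kcal/mol, inside the margin.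

How often such an estimate holds was counted on some computed cases of the class; for further cases it may hold less often.

On the same geometries the more reliable ωB97M-V/def2-TZVP gives this step an electronic barrier of 54.7 kcal/mol.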